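Starting from `CC(C)[C:3]1=[CH:5][CH:4]=[CH:9][C@@:7]1(C)[CH:2]=O`, which ring neighbour of C7 takes up the formyl carbon C2 over the smaller barrier?

The molecule is built on a five-membered carbon ring. C7 is the ring atom with four carbon neighbours: it bears a methyl group and the formyl group, and its ring neighbours are C3 and C9. C3 bears the isopropyl group and is drawn double to C5. C9 bears a hydrogen and is drawn double to C4. C5 and C4 are joined by a single bond.

Two moves of the formyl group are open, and each of them breaks C2-C7. The shift onto the substituted carbon carries it to C3: `CC(C)[C:3]1=[CH:5][CH:4]=[CH:9][C@@:7]1(C)[CH:2]=O>>CC(C)[C@:3]1([CH:2]=O)[CH:5]=[CH:4][CH:9]=[C:7]1C`. Here C2-C3 forms and C2-C7 breaks. The shift away from the group carries it to C9: `CC(C)[C:3]1=[CH:5][CH:4]=[CH:9][C@:7]1(C)[CH:2]=O>>CC(C)[C:3]1=[C:7](C)[C@@H:9]([CH:2]=O)[CH:4]=[CH:5]1`. Here C2-C9 forms and C2-C7 breaks. The reactants drawn for the two shifts are mirror images, but either enantiomer can take either path. In the product of the shift onto the substituted carbon, C3 holds the isopropyl group and the formyl group, and C7 keeps its methyl group. In the product of the shift away from the group, C9 holds the formyl group and a hydrogen, while C3 and C7 keep their isopropyl and methyl groups.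

The double bonds of the ring move as well. By bond order is meant the Wiberg bond order in the IAO basis, at B3LYP-D3(BJ)/def2-SVP. On the shift onto the substituted carbon, C7-C9 and C5-C4 each rise to a double bond, while C3-C5 and C4-C9 each drop to a single bond. On the shift away from the group, C7-C3 and C4-C5 each rise to a double bond, while C9-C4 and C5-C3 each drop to a single bond.

What stays open can be put as questions. Do the forming and the breaking bond stand at equal length at each transition state? Where on each path does that transition state lie? How high is each barrier, and how do the two products compare in energy?

The bond lengths come next, beginning with the shift onto the substituted carbon. C2-C3 at the transition state of the shift onto the substituted carbon path, 1.87 Å, and C2-C7, 1.85 Å, are about the same. The same question goes to the shift away from the group, where C9 is the receiving atom. C2-C9 at the transition state of the shift away from the group path, 1.83 Å, and C2-C7, 1.84 Å, are about the same, and C2-C7 and C2-C9 are about equally far along at the transition state of the shift away from the group path.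

Where do these saddle points stand along their paths? The transition state is central in both paths. Set side by side, the two paths are about the same in the C2-C7 distance, the mean share of their change in bond order that the two forming and breaking bonds have made and the synchronicity, all at the transition state. In the drawn structures, the two paths part at the receiving atom: C3 bears the isopropyl group and C9 bears a hydrogen.

How high, then, are the two barriers? Unless something else is named, an energy here is an electronic energy at ωB97M-V/def2-TZVP on geometries from B3LYP-D3(BJ)/def2-SVP in the gas phase and a barrier is counted from the reactant at its lowest located minimum. On these terms, going from the shift away from the group path to the shift onto the substituted carbon path lowers the barrier in electronic energy above the reactant at its lowest located minimum at ωB97M-V/def2-TZVP//B3LYP-D3(BJ)/def2-SVP in the gas phase by 1.8 kcal/mol, from 15.2 kcal/mol to 13.4 kcal/mol. Of the two routes, the shift onto the substituted carbon path is favoured over the shift away from the group path, of the paths computed.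

The two products remain to be compared, and for them the reaction energy in electronic energy between the reactant and the product, each at its lowest located minimum at ωB97M-V/def2-TZVP//B3LYP-D3(BJ)/def2-SVP in the gas phase on the shift away from the group path, -0.3 kcal/mol, and that on the shift onto the substituted carbon path, -0.5 kcal/mol, are about the same. The method behind the geometries has barriers of its own, and the barrier in electronic energy above the reactant at its lowest located minimum at B3LYP-D3(BJ)/def2-SVP in the gas phase on the shift onto the substituted carbon path, 12.9 kcal/mol, is lower than that on the shift away from the group path, 14.4 kcal/mol.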